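`C[C:8](C[NH:6][NH2:7])=[O:5]`

The carbonyl carbon C8 is double-bonded to O5 and carries a methyl group and a methylene group. That methylene group is bonded to N6, which bears H6 and is bonded to N7. The terminal nitrogen N7 bears H7 and a second hydrogen. The carbonyl group and the two nitrogens are thus separated by a single methylene carbon. The step is drawn as `C[C:8](C[NH:6][NH2:7])=[O:5]>>[H]/[N:7]=[N:6]/C[CH:8](C)[OH:5]`. Reading the two sides against each other, H6 passes from N6 to C8, and H7 passes from N7 to O5. The bonds C8-H6 and O5-H7 form, while N6-H6 and N7-H7 break. N6-N7 rises to a double bond, and C8-O5 drops to a single bond. On the product side, C8 carries a hydroxyl group, and N7 keeps one hydrogen. At the saddle point the reacting atoms form a ring of six atoms: C8, O5, H7, N7, N6 and H6.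

The saddle point and the minima on both sides were optimised at B3LYP-D3(BJ)/def2-SVP in the gas phase, and every other level is a single point on those geometries. How high is the barrier at each level? What does the reaction energy come to? How large is the contribution of the dispersion term? For the energies that enter now, the level is B3LYP-D3(BJ)/def2-SVP in the gas phase and the energies are given in electronic energy, unless something else is named; a barrier is counted from the minimum at the reactant end of the path. The calculation gives a barrier in electronic energy above the minimum at the reactant end of the path at B3LYP-D3(BJ)/def2-SVP in the gas phase that comes to 59.7 kcal/mol. The second entry in the series is a barrier in electronic energy above the minimum at the reactant end of the path at B3LYP/def2-SVP//B3LYP-D3(BJ)/def2-SVP in the gas phase that comes to 60.2 kcal/mol. The third entry is a barrier in electronic energy above the minimum at the reactant end of the path at M06-2X/def2-TZVP//B3LYP-D3(BJ)/def2-SVP in the gas phase that comes to 67.7 kcal/mol. The series closes with a barrier in electronic energy above the minimum at the reactant end of the path at ωB97M-V/def2-TZVP//B3LYP-D3(BJ)/def2-SVP in the gas phase that comes to 66.7 kcal/mol.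

The other end of the path comes next, taken in the same order. The opening entry is a reaction energy in electronic energy between the minima at the two ends of the path at B3LYP-D3(BJ)/def2-SVP in the gas phase that comes to 9.5 kcal/mol. The second entry is a reaction energy in electronic energy between the minima at the two ends of the path at B3LYP/def2-SVP//B3LYP-D3(BJ)/def2-SVP in the gas phase that comes to 9.8 kcal/mol. The third is a reaction energy in electronic energy between the minima at the two ends of the path at M06-2X/def2-TZVP//B3LYP-D3(BJ)/def2-SVP in the gas phase that comes to 9.2 kcal/mol. The last computed entry is a reaction energy in electronic energy between the minima at the two ends of the path at ωB97M-V/def2-TZVP//B3LYP-D3(BJ)/def2-SVP in the gas phase that comes to 9.7 kcal/mol.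

Now the differences between the barriers, again in the order of the series. For the second entry, at B3LYP-D3(BJ)/def2-SVP, in electronic energy, the D3(BJ) dispersion term moves the barrier, counted from the minimum at the reactant end of the path, by 0.6 kcal/mol, which counts as about the same. For the third entry, set against B3LYP-D3(BJ)/def2-SVP, M06-2X/def2-TZVP//B3LYP-D3(BJ)/def2-SVP raises the barrier, counted from the minimum at the reactant end of the path, by 8.1 kcal/mol, both in electronic energy in the gas phase. For the fourth entry, set against B3LYP-D3(BJ)/def2-SVP, ωB97M-V/def2-TZVP//B3LYP-D3(BJ)/def2-SVP raises the barrier, counted from the minimum at the reactant end of the path, by 7.1 kcal/mol, both in electronic energy in the gas phase.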